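A: The forecaster saw the two drawn structures and the list of bonds that change. It saw no length, no bond order, no charge and no energy from the calculation.

B: What do the structures show by themselves?

A: The reactant `C=CCCC=O` is an open chain that bears an aldehyde group and a terminal carbon-carbon double bond. The product `O=C1CCCC1` is a ketone with a five-membered carbon ring.

B: With the labels, please.

A: The labelled step is `O=[CH:6]CC[CH:9]=[CH2:4]>>O=[C:6]1CC[CH2:9][CH2:4]1`. C6 is the aldehyde carbon and H6 its hydrogen. C4 is the terminal alkene carbon and C9 the inner one. C6-H6 breaks, C9-H6 forms and C6-C4 forms, while C9-C4 drops to a single bond.

B: How many atoms take part at the saddle point?

A: At the transition state the reacting atoms form a ring of four atoms, namely C6, H6, C9 and C4.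

B: What did the forecaster make of that small ring?

A: The forecaster reasoned that the hydrogen would have to be shared between two carbons at a cramped angle. It reasoned that the double bond would be only partly turned into the new single bond there. The forecaster mistakenly thought that the carbonyl group could do nothing to stabilise the partly broken bond to the formyl hydrogen, though an oxygen lone pair can stabilise the acyl carbon as such a bond breaks. The forecaster argued that poor orbital overlap in such a geometry should drive the barrier up.

B: And the geometry?

A: The forecaster pictured the hydrogen roughly between its two carbons, and it expected the breaking bond to be the shorter of the two. The forecaster judged that breaking and making would be balanced, so it expected a central transition state. Bond orders (Wiberg, IAO basis) and IAO charges are ours, at B3LYP-D3(BJ)/def2-SVP on the geometries of the data set of Grambow, Pattanaik and Green, as is any energy named at that level. The saddle point and the energies at B97-D3/def2-mSVP are that set's own: enthalpies in the gas phase, each side as the set optimised it. The set checked that the motion of the imaginary mode fits the bonds that change, and it reports no path followed down from the saddle point. In the set the step runs the other way round, from the side told here as the product; the barrier at the set's level is counted from the set's own energies of the saddle point and of the side told here as the reactant.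

B: Where does H6 sit, seen from C6?

A: The optimised structures show a C6-H6 distance of 1.12 Å in the reactant and a C6-H6 distance of 1.25 Å at the transition state. On this bond of the aldehyde, the forecast of 1.40 Å for C6-H6 is 0.15 Å longer than the calculated value and counts as a hit.

B: And seen from C9?

A: For that contact the calculation finds a C9-H6 distance of 1.82 Å, beside a C9-H6 distance of 1.10 Å in the product. The blind forecast of 1.50 Å for C9-H6 at the transition state is 0.32 Å shorter than the calculated value. C9-H6 at the transition state, 1.82 Å, is longer than C6-H6, 1.25 Å.

B: What about the carbon-carbon bond that closes the ring?

A: The computed geometries have a C6-C4 distance of 1.68 Å at the transition state, set beside a C6-C4 distance of 1.54 Å in the product.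

B: Is the saddle point a proper one?

A: Its vibrations include a single imaginary frequency of 969i cm-1.

B: How far has each bond come in bond order?

A: The saddle point carries a bond order of 0.64 for C6-H6 at the transition state, a bond order of 0.20 for C9-H6 and a bond order of 0.75 for C6-C4. The alkene bond has a bond order of 1.15 for C9-C4. In shares of the whole change: C6-H6 has made 28% of its change in bond order, and C9-H6 has made 21% of its change in bond order. C6-C4 has made 78% of its change in bond order. At the transition state, C6-H6 is less advanced than C6-C4, and at the transition state, C9-H6 is less advanced than C6-C4.

B: Do the charges on the two carbons that hold H6 differ between the pictures?

A: The aldehyde carbon appears as C6 with a charge of 0.27 e in the reactant and as C6 with a charge of 0.25 e at the transition state. The inner alkene carbon appears as C9 with a charge of -0.12 e in the reactant and as C9 with a charge of 0.00 e at the transition state.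

B: And the three bonds averaged?

A: The three forming and breaking bonds have made 42% of their change in bond order on average. As to where that places the saddle point, the blind forecast that the transition state would be central holds: the transition state is central.

B: Now the energies. What does the ring closure bring?

A: The step comes with a reaction energy of -21.6 kcal/mol. The way back meets a 79.3 kcal/mol reverse barrier above the product.

B: And forward?

A: The open chain faces a 57.7 kcal/mol barrier above the reactant. On that height, the blind forecast of 60.0 kcal/mol for the barrier lies 2.3 kcal/mol over the calculated value.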